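`COC(=O)[N:8]=[N+:6]=[N-:1].CC(=O)[C:9](C)=[CH2:3]`

Student: When this azide adds to this alkene, which bonds change, and where along the path does the transition state lie?

Tutor: Begin with the ring of atoms in which the bonds change. It holds five atoms: N8, N6 and N1 from the azide, and C3 and C9 from the alkene. Here is the reaction as drawn, with those atoms labelled: `COC(=O)[N:8]=[N+:6]=[N-:1].CC(=O)[C:9](C)=[CH2:3]>>COC(=O)[N:8]1[N:6]=[N:1][C@:9](C)(C(C)=O)[CH2:3]1`.

The step drawn here, read from left to right, is a 1,3-dipolar cycloaddition of an azide to an alkene.

Let us read the two molecules slowly. In the azide, N8 carries the methoxycarbonyl group and stands at one end of a chain of three nitrogen atoms. N6 sits in the middle of that chain with a formal positive charge, and N1 sits at the other end with a formal negative charge. In the alkene, C3 is the methylene end, and C9 carries a methyl group and an acetyl group.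

Now compare the two sides of the drawing. Two bonds form, N8-C3 and N1-C9, and they close the ring. Going round the ring of the drawn product, we meet N8, N6, N1, C9 and C3. N8-N6 drops to a single bond, and C3-C9 drops to a single bond. N6 and N1 are joined by a double bond in the drawn product, which carries no formal charge on either atom. C9 now has four different neighbours: N1, C3, the methyl group and the acetyl group. The transition state in the calculation is s-cis: the non-reacting carbonyl group on C9 has its oxygen on the same side of its bond to C9 as the double bond C3-C9.

That much comes from the drawing alone, and the rest needs numbers. What follows is electronic energy at B3LYP-D3(BJ)/def2-SVP in the gas phase, with each barrier counted from the complex of the two partners, wherever nothing else is named. The bond orders are of Wiberg's kind, in the IAO basis.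

Watch the pair N8 and C3 and the pair N1 and C9 as the path begins: 25% into the stretch of the path in which the bonds change, the electronic energy at B3LYP-D3(BJ)/def2-SVP in the gas phase stands at 19.3 kcal/mol above the complex of the two partners; N8-C3 is 2.26 Å long (bond order 0.17), N1-C9 is 2.49 Å long (0.12).

Where does the transition state lie? The transition state comes at 43% of the stretch of the path in which the bonds change.

How high does it stand? In the calculation the step has a barrier of 21.5 kcal/mol in electronic energy above the complex of the two partners at B3LYP-D3(BJ)/def2-SVP in the gas phase, and beside it stands a barrier of 25.8 kcal/mol in electronic energy above the complex of the two partners at ωB97M-V/def2-TZVP//B3LYP-D3(BJ)/def2-SVP in the gas phase.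

How far have the forming bonds come at that point? At the transition state the two forming bonds stand, on average, at 33% of their change in bond order; under 40% counts as early and over 60% as late, so it is early; the per cent of the stretch measures something else, the place on the way. Along the path the bonds change in one stage.

Back to the atoms N8, C3, N1 and C9: 98% into the stretch of the path in which the bonds change, the electronic energy at B3LYP-D3(BJ)/def2-SVP in the gas phase stands at 10.4 kcal/mol below the complex of the two partners; N8-C3 is 1.53 Å long (bond order 0.92), N1-C9 is 1.62 Å long (0.87). From the point at 98% of that stretch the energy has 7.4 kcal/mol yet to fall to the minimum at the product end of the path. The whole path has a -17.8 kcal/mol reaction energy in electronic energy between the minima at the two ends of the path at B3LYP-D3(BJ)/def2-SVP in the gas phase.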